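Notes on the furyl pair. The drawing of the 2-furyl member comes first: `CC(=O)O/[CH:8]=[CH:1]/[CH:4]=[CH2:5].c1coc(C[CH:6]=[O:7])c1>>CC(=O)O[C@H:8]1[CH:1]=[CH:4][CH2:5][O:7][C@H:6]1Cc1ccco1`. The diene `[CH2:5]=[CH:4]/[CH:1]=[CH:8]/OC(C)=O` carries an acetoxy group on C8, and its other terminus, C5, is a plain methylene end. The aldehyde `[O:7]=[CH:6]Cc1ccco1` brings C6 and O7. C6 holds a hydrogen and a methylene group, and that methylene holds the 2-furyl group. The 3-furyl member uses `O=CCc1ccoc1` and differs only there: the same methylene holds a 3-furyl group.

Two bonds form, C8-C6 and C5-O7, and the new ring has six atoms: C8, C1, C4, C5, O7 and C6. C6-O7 drops to a single bond, as do C8-C1 and C4-C5, and C1-C4 rises to a double bond. The furan ring stands on none of these atoms. The methylene lies between the ring and C6, so the change sits further off.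

The forecaster reasoned that the methylene would insulate the carbonyl from either ring. It expected the electronic difference between the two positions to be negligible. The forecaster thought that the 2-furyl arm would be slimmer and would sit a little more comfortably beside the diene. It reasoned that the ring oxygen of that arm might also make a weak favourable contact with C8. Both effects were expected to favour the 2-furyl member, and the forecaster judged the two barriers to be about the same.

For the energies, the level is ωB97M-V/def2-TZVP//B3LYP-D3(BJ)/def2-SVP in the gas phase, the energies are given in electronic energy and a barrier is counted from the separated molecules, unless something else is named. The blind forecast that the two barriers would come out about the same does not hold: the barrier in electronic energy above the separated molecules at ωB97M-V/def2-TZVP//B3LYP-D3(BJ)/def2-SVP in the gas phase for the 3-furyl member, 24.2 kcal/mol, is higher than that for the 2-furyl member, 22.3 kcal/mol. On the size of the gap, the blind forecast of 0.5 kcal/mol for the gap between the two barriers in electronic energy above the separated molecules at ωB97M-V/def2-TZVP//B3LYP-D3(BJ)/def2-SVP in the gas phase came out 1.4 kcal/mol too small. Read from one member to the other, the barrier in electronic energy above the separated molecules at ωB97M-V/def2-TZVP//B3LYP-D3(BJ)/def2-SVP in the gas phase of the 3-furyl member lies 1.9 kcal/mol above that of the 2-furyl member.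

The transition states are next. In both members the reacting atoms form a ring of six atoms, endo in shape. Charges are IAO charges and bond orders are Wiberg bond orders in the IAO basis, at B3LYP-D3(BJ)/def2-SVP. How far have C8-C6 and C5-O7 come, what charges sit on C8, C5, C6 and O7, and how evenly do the two bonds change? The two members are about the same in the mean share of their change in bond order that the two forming bonds have made, the charge on C8, the charge on C5, the charge on C6, the charge on O7 and the synchronicity, all at the transition state. As for the position on the path, the transition state is central in both members.

The step ends in `CC(=O)O[C@H]1C=CCO[C@H]1Cc1ccco1` for the 2-furyl member and in `CC(=O)O[C@@H]1C=CCO[C@@H]1Cc1ccoc1` for the 3-furyl member. The reaction energy in electronic energy between the separate, relaxed molecules of the two sides at ωB97M-V/def2-TZVP//B3LYP-D3(BJ)/def2-SVP in the gas phase for the 3-furyl member, -27.9 kcal/mol, is higher than that for the 2-furyl member, -29.9 kcal/mol. Final pair of barriers for these notes: the barrier in electronic energy above the separated molecules at B3LYP-D3(BJ)/def2-SVP in the gas phase for the 2-furyl member, 16.7 kcal/mol, and that for the 3-furyl member, 17.7 kcal/mol, are about the same.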